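Bonds to make in `COC[N:9]=[N+:1]=[N-:8].CCS(=O)(=O)[C:6]#[N:4]>>CCS(=O)(=O)[c:6]1[n:9](COC)[n:1][n:8][n:4]1`: N9-C6 forms and N8-N4 forms, and nothing is drawn as breaking. N9 is the azide nitrogen carrying the methoxymethyl group, N8 the terminal azide nitrogen, C6 the cyano carbon attached to sulfur and N4 the cyano nitrogen. Both new bonds belong to the ring of the product, and that ring has five atoms.

The step drawn here, read from left to right, is a 1,3-dipolar cycloaddition of an organic azide to a cyano group.

Questions to keep apart: how high is the climb to the saddle point, and what does the word barrier refer to when one saddle point can be quoted in several ways? Does the number move with the kind of energy, with the level, with the medium?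

Energies are given in electronic energy at ωB97M-V/def2-TZVP//B3LYP-D3(BJ)/def2-SVP in the gas phase and a barrier is counted from the separated molecules, unless something else is named. Baseline for these notes: the step has a 14.1 kcal/mol barrier above the separated molecules, in electronic energy at ωB97M-V/def2-TZVP//B3LYP-D3(BJ)/def2-SVP in the gas phase.

Now through the kinds of energy, one at a time. Zero-point energy goes on next, and the step then shows a 15.2 kcal/mol barrier above the separated molecules, in electronic energy with zero-point energy at ωB97M-V/def2-TZVP//B3LYP-D3(BJ)/def2-SVP in the gas phase. Enthalpy is the next kind, with a 14.7 kcal/mol barrier above the separated molecules, in enthalpy at ωB97M-V/def2-TZVP//B3LYP-D3(BJ)/def2-SVP in the gas phase. Free energy comes after that, and the plain harmonic treatment gives a 28.0 kcal/mol barrier above the separated molecules, in free energy (harmonic, 1 atm) at ωB97M-V/def2-TZVP//B3LYP-D3(BJ)/def2-SVP in the gas phase. The other standard state brings a 26.1 kcal/mol barrier above the separated molecules, in free energy (harmonic, 1 M) at ωB97M-V/def2-TZVP//B3LYP-D3(BJ)/def2-SVP in the gas phase.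

Note on low modes: the treatment after Grimme gives each vibration an entropy between that of a harmonic oscillator and that of a free rotor, the softer the vibration the closer to the rotor, while zero-point energy and enthalpy stay harmonic. With those low modes the calculation has a 28.9 kcal/mol barrier above the separated molecules, in free energy (low modes after Grimme, 1 atm) at ωB97M-V/def2-TZVP//B3LYP-D3(BJ)/def2-SVP in the gas phase. The other standard state, with the same low modes, comes to a 27.0 kcal/mol barrier above the separated molecules, in free energy (low modes after Grimme, 1 M) at ωB97M-V/def2-TZVP//B3LYP-D3(BJ)/def2-SVP in the gas phase.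

Next, the level of theory, on unchanged geometries. On the geometries optimised at B3LYP-D3(BJ)/def2-SVP, the saddle point's and those of the minima on both sides, the barrier in electronic energy above the separated molecules in the gas phase comes to 5.0 kcal/mol at B3LYP-D3(BJ)/def2-SVP, 6.7 kcal/mol at B3LYP-D3(BJ)/6-31G(d), 11.0 kcal/mol at M06-2X/6-311+G(d,p), 15.9 kcal/mol at M06-2X/def2-TZVP and 14.1 kcal/mol at ωB97M-V/def2-TZVP. Each of these against the geometry's own level, in turn. From B3LYP-D3(BJ)/def2-SVP to B3LYP-D3(BJ)/6-31G(d)//B3LYP-D3(BJ)/def2-SVP the barrier, counted from the separated molecules, rises by 1.7 kcal/mol; both barriers are in electronic energy in the gas phase. From B3LYP-D3(BJ)/def2-SVP to M06-2X/6-311+G(d,p)//B3LYP-D3(BJ)/def2-SVP the barrier, counted from the separated molecules, rises by 6.0 kcal/mol; both barriers are in electronic energy in the gas phase. From B3LYP-D3(BJ)/def2-SVP to M06-2X/def2-TZVP//B3LYP-D3(BJ)/def2-SVP the barrier, counted from the separated molecules, rises by 10.9 kcal/mol; both barriers are in electronic energy in the gas phase.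

Solvent shifts come last. The barrier, counted from the separated molecules, rises by 1.6 kcal/mol on the way from the gas phase into a conductor-like polarizable continuum model of toluene, at B3LYP-D3(BJ)/def2-SVP, in electronic energy. The barrier, counted from the separated molecules, moves by 0.4 kcal/mol on the way from the gas phase into the SMD (solvation model based on density) continuum model of toluene, at B3LYP-D3(BJ)/def2-SVP, in electronic energy: the two values count as about the same. The barrier, counted from the separated molecules, rises by 2.8 kcal/mol on the way from the gas phase into a conductor-like polarizable continuum model of acetonitrile, at B3LYP-D3(BJ)/def2-SVP, in electronic energy. The barrier, counted from the separated molecules, moves by 0.9 kcal/mol on the way from the gas phase into the SMD (solvation model based on density) continuum model of acetonitrile, at B3LYP-D3(BJ)/def2-SVP, in electronic energy: the two values count as about the same.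

Finally, where the step leads. The path ends with a -31.8 kcal/mol reaction energy between the minima at the two ends of the path, in electronic energy at B3LYP-D3(BJ)/def2-SVP in the gas phase. The step has a -33.5 kcal/mol reaction energy between the minima at the two ends of the path, in electronic energy at ωB97M-V/def2-TZVP//B3LYP-D3(BJ)/def2-SVP in the gas phase.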